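Both paths start from the same two molecules, `CCC[C:2]#[N+:8][S-:9]` and `COC(=O)O[CH:7]=[CH2:6]`. In the molecule with the propyl chain, C2 is triply bonded to N8, and S9 is bonded to N8. In the other molecule, C7 bears the oxygen of the carbonate group and is double-bonded to the methylene carbon C6. Two bonds form on either path, and they join the two ends of the chain C2, N8, S9 to the two carbons of that double bond. Each product holds a five-membered ring. On both paths the C2-N8 bond drops to a double bond, and the bond between C6 and C7 drops to a single bond.

The fork lies in which carbon goes to which end. On the substituted carbon at carbon path, C2-C7 and S9-C6 form, as in `CCC[C:2]#[N+:8][S-:9].COC(=O)O[CH:7]=[CH2:6]>>CCC[C:2]1=[N:8][S:9][CH2:6][C@H:7]1OC(=O)OC`. On the substituted carbon at sulfur path, C2-C6 and S9-C7 form, as in `CCC[C:2]#[N+:8][S-:9].COC(=O)O[CH:7]=[CH2:6]>>CCC[C:2]1=[N:8][S:9][C@@H:7](OC(=O)OC)[CH2:6]1`. The drawings show the two products and the bonds that differ, and they give no height for anything. Three things have to be known. What does each transition state look like? How high is each barrier? And can the calculation separate the two paths at all?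

Geometry comes before any energy. On the substituted carbon at carbon path, the optimised structure has lengths of 2.22 Å for C2-C7 and 2.66 Å for S9-C6 at the transition state of the substituted carbon at carbon path. Distances need a companion measure of bonding, and that measure needs a definition: the bond orders are of Wiberg's kind, in the IAO basis, at B3LYP-D3(BJ)/def2-SVP. How far have the two new bonds come on this path, and is one of them ahead of the other? On average the two forming bonds stand at 31% of their change in bond order at the transition state of the substituted carbon at carbon path, and C2-C7 and S9-C6 are about equally far along at the transition state of the substituted carbon at carbon path.

The same inspection now goes to the substituted carbon at sulfur path, where the saddle point shows lengths of 2.18 Å for C2-C6 and 2.79 Å for S9-C7 at the transition state of the substituted carbon at sulfur path. On average the two forming bonds stand at 28% of their change in bond order.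

Only now can heights be asked for, and a height means nothing until its scale is fixed. What follows is electronic energy at ωB97M-V/def2-TZVP on geometries from B3LYP-D3(BJ)/def2-SVP in the gas phase wherever nothing else is named, with each barrier counted from the separated molecules. How high is each barrier, then? The barrier in electronic energy above the separated molecules at ωB97M-V/def2-TZVP//B3LYP-D3(BJ)/def2-SVP in the gas phase on the substituted carbon at sulfur path, 9.8 kcal/mol, and that on the substituted carbon at carbon path, 10.7 kcal/mol, are about the same. How wide is the gap between them? The barrier in electronic energy above the separated molecules at ωB97M-V/def2-TZVP//B3LYP-D3(BJ)/def2-SVP in the gas phase of the substituted carbon at carbon path and that of the substituted carbon at sulfur path lie 0.9 kcal/mol apart, which counts as about the same. Can one path be named over the other on these figures? The substituted carbon at sulfur path and the substituted carbon at carbon path lie too close to name a winner.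

That leaves the transition states themselves, one question at a time. Where does each stand on its way from the separated molecules to the ring? The transition state is early in both paths. And what of the progress of the new bonds, with the two paths set side by side? The mean share of their change in bond order that the two forming bonds have made at the transition state of the substituted carbon at sulfur path, 28%, and that at the transition state of the substituted carbon at carbon path, 31%, are about the same. A separate question concerns the balance between the two new bonds on each path. The synchronicity at the transition state of the substituted carbon at sulfur path, 0.89, is smaller than that at the transition state of the substituted carbon at carbon path, 0.99.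

The two rings are different molecules, and a careful reader will want their energies too. What does each path release on reaching its ring? The reaction energy in electronic energy between the separate, relaxed molecules of the two sides at ωB97M-V/def2-TZVP//B3LYP-D3(BJ)/def2-SVP in the gas phase on the substituted carbon at carbon path, -49.0 kcal/mol, is higher than that on the substituted carbon at sulfur path, -52.7 kcal/mol.

One check remains, on the method behind the heights. How do the two barriers look with the energies taken at the level used for the geometries? The barrier in electronic energy above the separated molecules at B3LYP-D3(BJ)/def2-SVP in the gas phase on the substituted carbon at carbon path, 5.5 kcal/mol, is higher than that on the substituted carbon at sulfur path, 4.2 kcal/mol.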